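How far along its path does the saddle point of this step lie, how does that go with the reaction energy, and does this step go with its class?

At the reactant end of the path, before any bond has started to change, there is one molecule, `CN(C)C(=O)[C@H]1C[C@H]2C=C[C@@H]1OC2=O`. The reaction, with labels on the reacting atoms, is `CN(C)C(=O)[C@H]1C[C@@H:2]2[C:3](=O)[O:4][C@H:5]1[CH:1]=[CH:8]2>>O=[C:3]=[O:4].CN(C)C(=O)[C@H]1C[CH:2]=[CH:8][CH:1]=[CH:5]1`. The step drawn here, read from left to right, is a retro-Diels-Alder loss of carbon dioxide from the bicyclic adduct of a 2-pyrone and an alkene.

Read by its labels, the reactant has C2 and C5 as the two bridgeheads of the bicycle, and three bridges of two atoms each run between them. One bridge is C3 and O4: C3 is a carbonyl carbon bonded to C2, and O4 is the ring oxygen bonded to C5. The second bridge is C1 and C8, joined by a drawn double bond, with C1 on C5 and C8 on C2. The third bridge holds no labelled atom: a methylene group stands on C2, and a ring carbon bearing the dimethylamide group stands on C5. Any two of the bridges make a six-membered ring as drawn.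

Each of C2, C5, C1 and C8 carries one hydrogen, and C3 carries none. The dimethylamide group sits on no reacting atom; its ring carbon is the neighbour of C5. The neighbours of C2 outside the reacting atoms are the methylene group and its hydrogen.

Two bonds break: C2-C3 and C5-O4. These two breaks take the whole bridge of C3 and O4 out of the bicycle, and it leaves as carbon dioxide, `O=[C:3]=[O:4]`. O4-C3 rises to a double bond, and C3 ends with a double bond to each of its two oxygens. In the six-membered ring that remains, C2-C8 rises to a double bond, C1-C5 rises to a double bond, and C8-C1 drops to a single bond. That ring is the other product, `CN(C)C(=O)[C@@H]1[CH:5]=[CH:1][CH:8]=[CH:2]C1`. Its atoms run from C2 through C8, C1 and C5 to the carbon with the dimethylamide group, and on through the methylene group back to C2. The carbon with the dimethylamide group keeps its four neighbours, and the methylene group keeps its own.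

Counted from the minimum at the reactant end of the path, the energies are electronic, at B3LYP-D3(BJ)/def2-SVP in the gas phase; how far a bond has come is measured by the share made of its change in Wiberg bond order from end to end of the path. 31.6 kcal/mol up to the saddle point, -8.5 kcal/mol from end to end of the path. The saddle point in numbers: C2-C3 1.77 Å (bond order 0.60) and C5-O4 2.19 Å (bond order 0.26). 53%: so far, on the mean, the two breaking bonds have come at the saddle point; over 246 steps of the class, computed alike, the median is 54%, and the middle eight tenths run from 53% to 55%: this step lies at the lower edge of that span, within a point of its end. Up to a reaction energy of -9.5 kcal/mol, their median, these steps make up the more downhill half, with saddle points at a median of 54%; the other half at 54%: within a point of each other: in this class the two halves do not part; this step is of the less downhill half. Beside two other classes computed alike, from the most downhill on, each with its median reaction energy and the median of how far the bonds have come at its saddle points: a hydroboration of an alkyne by a free monomeric borane, boron and hydrogen adding to one side over four centres, 92 steps: -48.9 kcal/mol, 28%; this step's class, 246 steps: -9.5 kcal/mol, 54%; a four-centre elimination of a hydrogen halide, 60 steps: +14.1 kcal/mol, 50%. Over the steps of this step's class the bond in C2-C3's place is the further along at the saddle point in 0 of every 100, the one in C5-O4's place in 100; in 0 the two are level or no call can be made; in this step C5-O4 is the further along. Within one point of the median of this step's class: there lie eight of ten or more of its steps, and so much a next step of the class has to allow for. This step's barrier is better taken from ωB97M-V/def2-TZVP, which on the same geometries gives 38.8 kcal/mol.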